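`Fc1cc(F)cc(/[CH:9]=[S+:6]/[O-:5])c1.FC(F)(F)[C:2]#[CH:1]`

The ring of atoms in which the bonds change holds five atoms, C9, S6, O5, C2 and C1, and the reaction as drawn is `Fc1cc(F)cc(/[CH:9]=[S+:6]/[O-:5])c1.FC(F)(F)[C:2]#[CH:1]>>Fc1cc(F)cc([C@@H:9]2[S:6][O:5][C:2](C(F)(F)F)=[CH:1]2)c1`. Three of these atoms come from `[O-:5]/[S+:6]=[CH:9]/c1cc(F)cc(F)c1`, a chain in which carbon C9 is doubly bonded to sulfur S6 and S6 is singly bonded to oxygen O5. As drawn, S6 carries a formal positive charge and O5 a formal negative charge. C9 bears one hydrogen and a difluorophenyl group, whose two fluorine atoms stand meta to C9, and this aryl group is drawn trans to O5 across the double bond to S6. The other two ring atoms come from `[CH:1]#[C:2]C(F)(F)F`, a terminal alkyne: C1 is the hydrogen-bearing end of the triple bond, and C2 carries the trifluoromethyl group. Two bonds form, and they join the ends of the three-atom chain to the ends of the triple bond. C9-C1 forms between the aryl-bearing carbon and the hydrogen-bearing alkyne carbon, and O5-C2 forms between the oxygen and the carbon that bears the trifluoromethyl group. In the same step, C9-S6 drops to a single bond and C1-C2 drops to a double bond. Sulfur and oxygen stay bonded to each other, and the drawn product carries no formal charges. The product is `Fc1cc(F)cc([C@H:9]2[CH:1]=[C:2](C(F)(F)F)[O:5][S:6]2)c1`, a neutral ring of five atoms in which sulfur and oxygen are neighbours. The ring runs C9, S6, O5, C2, C1 and back to C9. The trifluoromethyl group ends up on C2, the ring carbon bonded to O5, at one end of the ring double bond. C1 keeps its hydrogen at the other end of that double bond and is bonded to C9. The difluorophenyl group stays on C9, which also keeps its hydrogen and is bonded to S6 and C1. With four different substituents, C9 is a stereocentre in the product. A card of this reaction's class is counted over 44 reactions that we have computed ourselves, each with a path that joins its two ends; each is, as drawn, a 1,3-dipolar cycloaddition of a sulfine (a thiocarbonyl oxide) to an alkyne; all of them are computed here along the path that bonds the substituted carbon of the alkyne to the oxygen end of the dipole, and vary in the group trans to the oxygen on the thiocarbonyl S-oxide's hydrogen-bearing carbon and in the group on the triple bond; the same holds of this reaction, which is not one of them. A barrier counts from the separated molecules; all energies are electronic, at ωB97M-V/def2-TZVP//B3LYP-D3(BJ)/def2-SVP in the gas phase. The card's barriers have a median of 17.9 kcal/mol, which is the card's estimate for this reaction; eight of ten lie between 15.9 kcal/mol and 20.4 kcal/mol. The card's test on itself: each member is left out in turn and given the median of the others; the mean absolute error is 1.3 kcal/mol, and 75% of the estimates lie within two kcal/mol. For this reaction the calculation gives a barrier of 17.4 kcal/mol. Against the card's middle eight tenths this barrier lies inside the span. The estimate came out 0.5 kcal/mol too high, a miss smaller than the card's mean error of 1.3 kcal/mol. At the saddle point, C9-C1 measures 2.06 Å to 2.24 Å in eight of ten of the card's reactions; the estimate, their median, is 2.10 Å, the calculated length 2.24 Å, 0.14 Å apart; O5-C2 measures 2.13 Å to 2.42 Å in eight of ten of the card's reactions; the estimate, their median, is 2.36 Å, the calculated length 2.10 Å, 0.26 Å apart. Which of the two forming bonds is the longer, the estimate has wrong: it says O5-C2, the calculation C9-C1. The saddle point is early, judged by how far the bond changes have come.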